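Start with the groups on the reacting atoms, and keep the drawing in front of you: `C[N:2]([C:7](N)=[O:6])[C@H:5](C)O>>C/[N:2]=[C:7](\N)[O:6][C@H:5](C)O`. A class here gathers steps in which the same bonds change; in this step a carbon-oxygen bond forms, a carbon-nitrogen bond breaks, a carbon-nitrogen single bond becomes a double bond and a carbon-oxygen double bond becomes a single bond; its fellow members are steps that start from one molecule, from two public data sets, recomputed here. Of a structure only the changing bonds, and which of them have an atom in common, decide on membership; 10 non-hydrogen atoms is the largest member's size.

What sits on C5 in the reactant? You find a hydrogen, a methyl group, a hydroxyl group and N2. C5 is a stereocentre as drawn. And on N2? You find a methyl group, C5 and C7, and no hydrogen. C7 holds O6 by a double bond, and its third neighbour is an amino group. What is this molecule, then? It is a urea, with the amino group as one nitrogen and N2 as the other. Where do C5 and O6 stand to each other? They share no bond in the reactant: the path between them runs through N2 and C7. Which bonds change, and between which atoms? C5-N2 breaks and C5-O6 forms; N2-C7 rises to a double bond, and C7-O6 drops to a single bond. At the saddle point C5, N2, C7 and O6 form a ring of four atoms. The product is an isourea. What does each reacting atom bear now? C5 bears two oxygen atoms, O6 and its hydroxyl oxygen; O6 links C5 to C7; N2 bears its methyl group and a double bond to C7; C7 bears N2, O6 and the amino group.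

One level throughout, B3LYP-D3(BJ)/def2-SVP, gas phase, geometries and harmonic frequencies included; in this class one molecule passes through the saddle point; each barrier is taken from the minimum at the reactant end of the path. At absolute zero the vibrations still hold energy, the zero-point energy; its change up to the saddle point corrects the electronic barrier. This step's barrier is 62.9 kcal/mol in electronic energy and 60.3 kcal/mol with zero-point energy: a correction of -2.6 kcal/mol. -2.5 kcal/mol is the median correction over 111 of the class's steps, and -2.8 kcal/mol to -1.6 kcal/mol holds four in five of them; the step told here lies inside that range. An estimate for a further step of the class: its electronic barrier with 2.5 kcal/mol taken off, give or take 0.9 kcal/mol; at least four counted steps in five bear that out. Here: 62.9 kcal/mol less 2.5 kcal/mol leaves 60.4 kcal/mol, against 60.3 kcal/mol computed: 0.1 kcal/mol apart, inside the margin.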